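`c12nc[cH:6][c:10]([c:4]2[cH:7]cc(c1)OCCCl)-[c:11]1[c:8](-[c:5]2[cH:9]cccn2)nn2[c:1]1[CH2:2]CC2`

The part that moves is the single bond C10-C11, which joins a quinoline-type ring to the central carbon of a pyrazole ring, and your question was what it takes to swing one ring system past the other. Here is the molecule, drawn once for both ends of the motion: `c12nc[cH:6][c:10]([c:4]2[cH:7]cc(c1)OCCCl)-[c:11]1[c:8](-[c:5]2[cH:9]cccn2)nn2[c:1]1[CH2:2]CC2`. What happens here is a biaryl-type turn through the plane. The quinoline-type ring carries a chloroethoxy chain at its far edge, away from C10-C11, and the pyrazole shares C1 and a ring nitrogen with a saturated five-membered ring. Around C10-C11, C6 bears a hydrogen, C4 belongs to a fused ring, C1 belongs to a fused ring and C8 bears an aryl ring. The origin of both energies and geometries is OrbMol v2 (a neural network potential). In the flat form C4 lines up with C1, and C6 with C8. Only this passage was computed, not the one that brings C4 past C8.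

The forecaster, who saw only the drawing and the motion, read this as a biaryl hemmed in on every side, softened only by the wider exterior angles of the five-membered ring. In the flat form it pictured H7 pushing into the methylene hydrogens beside C1, and H6 running into the pyridine ring on C8. The saturated ring was tied back, which eased the first contact a little, though the peri hydrogen seemed the stiffer partner. The second contact, it reasoned, could be relieved only if the pyridine turned almost perpendicular to the pyrazole, giving up its conjugation, and even then H6 still faced that ring's edge or face. With bonds splaying outward and the rings buckling slightly, it judged the barrier moderate, short of a truly locked biaryl. At the start it took conjugation to be weak and the crowding strong, with the rings well twisted but not fully orthogonal. Some offset stacking between the pyridine and the quinoline's pyridine-like ring, it thought, might also favour a tilt.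

Turn now to what the calculation found along the path. The angle between the two ring planes goes from about 65° in the first minimum to 8° in the transition structure and to about 55° in the second minimum. At the transition state the torsion C4-C10-C11-C8 comes to 169°. Keep two atom pairs in view. H7 sits on the carbon beside C4 in the benzene ring of the quinoline-type system, and H2 sits on the methylene attached to C1. H6 sits on C6, and C5 is the pyridine carbon attached to C8. At the transition state, where C4 meets C1, H7···H2 is down to 1.91 Å. Where C6 passes C8, H6···C5 closes to 2.21 Å in the transition structure. C10-C11 runs from 1.47 Å in the first minimum to 1.49 Å at the transition state and to 1.47 Å in the second minimum. The angle C6-C10-C11 is 121° in the first minimum, 119° at the saddle point and 121° in the second minimum. C8-C5 turns as well on the way. The potential stands in for ωB97M-V/def2-TZVPD.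

Now for the energy. Barriers count from the first minimum, in gas-phase electronic energy. The path over the transition state carries a 14.1 kcal/mol barrier, paired with a barrier of 12.0 kcal/mol for the way back. The path was followed from one initial conformer. The end lies 2.1 kcal/mol above the start.

Now hold the forecast against those numbers. For the barrier the forecast was 17.0 kcal/mol, 2.9 kcal/mol too high. On the twist at the start the forecaster offered 66°, which is about 1° too wide.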